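`C[CH:1]=O.C/[CH:7]=[CH:6]/N`

Reading the drawing from the left, the aldehyde carbon C1 of acetaldehyde carries a methyl group, the carbonyl oxygen and the aldehyde hydrogen H1. The partner is an enamine: its double bond C6-C7 has a primary amino group on C6 and a methyl group on C7, each of these carbons also bears one hydrogen, and the amino and methyl groups are drawn trans across the double bond. The reaction as drawn is `C[CH:1]=O.C/[CH:7]=[CH:6]/N>>C[C:1](=O)[CH:7](C)[CH2:6]N`. What changes in this step is this: a carbon-carbon bond forms, a carbon-hydrogen bond forms, a carbon-hydrogen bond breaks and a carbon-carbon double bond becomes a single bond; the class of this step holds steps that start from two molecules, taken from a public data set and computed anew, that share one pattern of such changes with it. In the steps of one class the same bonds change and the same ones share an atom; the members have at most 10 non-hydrogen atoms.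

In this step C1-H1 breaks, which frees the aldehyde carbon and its hydrogen to bond to the two alkene carbons of the enamine. C1-C7 forms, a new bond from the carbonyl carbon to the methyl-bearing alkene carbon. H1-C6 forms, a new bond from the former aldehyde hydrogen to the amino-bearing alkene carbon. C6-C7 drops to a single bond. At the saddle point C1, H1, C6 and C7 form a ring of four atoms. The product, `C[C:1](=O)[CH:7](C)[CH2:6]N`, is a ketone: C1 is now its carbonyl carbon, C7 bears the acetyl group beside its methyl group, and C6 is a methylene carbon bearing the former H1 and the amino group.

Barriers from the separated molecules, in electronic energy, in the gas phase, on geometries optimised at B3LYP-D3(BJ)/def2-SVP. From B3LYP/def2-SVP to B3LYP-D3(BJ)/def2-SVP this step's barrier goes from 42.6 kcal/mol to 37.1 kcal/mol: by -5.5 kcal/mol. Its class, 86 steps computed alike, has a median of -5.7 kcal/mol for that change, with eight of ten from -7.4 kcal/mol to -4.2 kcal/mol: this step lies inside that span. For a next step computed alike expect the barrier at B3LYP-D3(BJ)/def2-SVP within 1.7 kcal/mol of its barrier at B3LYP/def2-SVP plus the class's median: of the steps counted, eight of ten or more bear that out. Left as it stands, this step's 42.6 kcal/mol at B3LYP/def2-SVP lies 5.5 kcal/mol from its barrier at B3LYP-D3(BJ)/def2-SVP; with the median added the sum reads 36.9 kcal/mol and misses by 0.2 kcal/mol: within the allowance. The 86 steps counted include this step.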